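Start with what the forecaster could see. It had the drawn reactant `C=[C:1]([O:4]N)[O:7][C:5](N)=O`, the two products `NOC(N)=O` and `C=C=O`, and the bonds that change. It saw no energy, no length and no bond order from any calculation.

Read the drawing yourself before we go on. C1 is an alkene carbon that carries two oxygens: O4, which bears an amino group, and O7, which leads on to the carbamoyl carbon C5. In the step C5-O4 forms, C5-O7 breaks and C1-O4 breaks. What is left on each side? The carbamoyl group now hangs on O4, and C1 keeps O7 in a ketene. The reacting atoms C1, O4, C5 and O7 close a ring of four atoms at the transition state.

How did the forecaster get from there to a barrier? The forecaster reasoned that a shift through so small a ring would be costly, since the orbitals of the breaking and forming bonds should be poorly aligned and the ring angles compressed. It thought O4 would be a weak nucleophile. The forecaster argued that the amino group on C5 should feed its lone pair into the carbonyl group, so that C5 would be a reluctant target. From all this a high barrier was expected.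

And the look of the transition state? The forecaster judged that ketene plus carbamate should lie above the reactant in energy, so the transition state was expected to be shifted toward the products. It pictured C5-O4 as something like a stretched single bond, and it expected C5-O7 to be considerably elongated.

Now to the calculation, geometry before energy. Take the new bond, with the optimised saddle point showing C5-O4 measuring 1.72 Å at the transition state, on its way to C5-O4 measuring 1.38 Å at the product end of the path. On that distance, the blind forecast of 1.78 Å for C5-O4 at the transition state was 0.06 Å too long, which counts as a hit.

What about the bond that C5 gives up? It starts with C5-O7 measuring 1.37 Å at the reactant end of the path, and the saddle point has C5-O7 measuring 2.01 Å at the transition state. The forecast of 1.90 Å for C5-O7 was 0.11 Å too short, which counts as a hit.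

The third bond of the ring, the one between the alkene carbon and the aminooxy oxygen, was given no number by anybody, but you want it for the whole picture. The computed structures have C1-O4 measuring 1.35 Å at the reactant end of the path and C1-O4 measuring 1.55 Å at the transition state.

Lengths alone do not tell you how far a bond has come, so we turn to bond orders. One word on terms: by bond order is meant the Wiberg bond order in the IAO basis, by charge the IAO charge, at B3LYP-D3(BJ)/def2-SVP. With that settled, C5-O4 has made 49% of its change in bond order at the transition state, and C5-O7 has made 74% of its change in bond order. For the remaining bond, C1-O4 has made 35% of its change in bond order. You can see the ketene oxygen taking part too: the saddle point carries a bond order of 1.39 for C1-O7. The same oxygen goes from O7 with a charge of -0.35 e at the reactant end of the path to O7 with a charge of -0.50 e at the transition state. Which bond is out in front? C5-O7 is further along than C5-O4 at the transition state, and C5-O7 is further along than C1-O4 at the transition state. The path itself is simple: along the path the bonds change in one stage. Over the ring as a whole, the three forming and breaking bonds have made 53% of their change in bond order on average at the transition state. Where does that put the saddle point between the two ends? The blind forecast that the transition state would be late does not hold: the transition state is central.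

Energies come next, and they need a convention: barriers are counted from the minimum at the reactant end of the path; unless something else is named they are given in electronic energy, in the gas phase, at ωB97M-V/def2-TZVP//B3LYP-D3(BJ)/def2-SVP. Look at the two ends of the path: the calculation finds a reaction energy in electronic energy between the minima at the two ends of the path at ωB97M-V/def2-TZVP//B3LYP-D3(BJ)/def2-SVP in the gas phase that comes to -0.2 kcal/mol.

How high is the climb? You have three functionals on the same structures. One of them yields a barrier in electronic energy above the minimum at the reactant end of the path at B3LYP-D3(BJ)/def2-SVP in the gas phase that comes to 42.6 kcal/mol. A second returns a barrier in electronic energy above the minimum at the reactant end of the path at M06-2X/def2-TZVP//B3LYP-D3(BJ)/def2-SVP in the gas phase that comes to 47.7 kcal/mol. The third, the one that was asked about, has a barrier in electronic energy above the minimum at the reactant end of the path at ωB97M-V/def2-TZVP//B3LYP-D3(BJ)/def2-SVP in the gas phase that comes to 44.7 kcal/mol. Against that value, the blind forecast of 40.0 kcal/mol for the barrier in electronic energy above the minimum at the reactant end of the path at ωB97M-V/def2-TZVP//B3LYP-D3(BJ)/def2-SVP in the gas phase was 4.7 kcal/mol too low.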